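`C/[N+:5]([O-:6])=[CH:1]/c1ccc(Cl)cc1.CC(=O)[C:7]#[CH:3]`

Five atoms make up the ring in which the bonds change: C1, N5 and O6 from one molecule, C3 and C7 from the other. One of the two molecules is `C/[N+:5]([O-:6])=[CH:1]/c1ccc(Cl)cc1`. Its three ring atoms are linked in a chain: C1 is doubly bonded to N5, and N5 is singly bonded to O6. N5 carries a formal positive charge and a methyl group. O6 carries a formal negative charge and has N5 as its one neighbour. C1 bears one hydrogen and a phenyl ring, which has a chlorine atom at the position opposite its point of attachment. The other molecule is `CC(=O)[C:7]#[CH:3]`. Its triple bond joins C3 and C7. C3 is the terminal carbon and bears one hydrogen. C7 bears an acetyl group, whose carbonyl carbon is bonded directly to C7.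

In the one step drawn, C1-C3 forms between the carbon with the aryl group and the terminal carbon of the triple bond, and O6-C7 forms between the oxygen and the carbon with the acetyl group. In the same step C1-N5 drops to a single bond and C3-C7 drops to a double bond. The product is `CC(=O)[C:7]1=[CH:3][C@H:1](c2ccc(Cl)cc2)[N:5](C)[O:6]1`, a neutral five-membered ring with the atoms in the order O6, N5, C1, C3, C7 and one carbon-carbon double bond, between C3 and C7. Each group stays on the atom that brought it. The acetyl group sits on C7, the ring carbon bonded to O6, and C3 keeps its hydrogen. C1 now has four single bonds, to N5, C3, its hydrogen and the chlorine-bearing phenyl ring, and is drawn with a defined configuration. The methyl group remains on N5, which stands between C1 and O6 in the ring.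

This reaction's class has a card, which rests on 34 reactions of our own computing; each is, as drawn, a 1,3-dipolar cycloaddition of a nitrone to an alkyne, and has a path that joins its two ends; all of them are computed here along the path that bonds the substituted carbon of the alkyne to the oxygen end of the dipole, and vary in the group on the nitrone's carbon and in the group on the triple bond. Energies are electronic energies at ωB97M-V/def2-TZVP//B3LYP-D3(BJ)/def2-SVP in the gas phase; a barrier counts from the separated molecules. On the card the middle eight tenths of the barriers run from 8.3 kcal/mol to 14.9 kcal/mol, around a median of 10.7 kcal/mol. The card's test on itself: each member is left out in turn and given the median of the others; the mean absolute error is 1.8 kcal/mol, and 65% of the estimates lie within two kcal/mol. This reaction's own estimate, made without it, is 10.7 kcal/mol. Its calculated barrier is 11.3 kcal/mol. Against the card's middle eight tenths this barrier lies inside the span. The estimate is 0.6 kcal/mol too low; this miss is smaller than the card's mean error, 1.8 kcal/mol. At the saddle point, for C1-C3 eight of ten of the card's reactions have 2.05 Å to 2.23 Å, the card estimates 2.17 Å, and the calculation gives 2.05 Å; for O6-C7 eight of ten of the card's reactions have 2.03 Å to 2.27 Å, the card estimates 2.11 Å, and the calculation gives 2.20 Å. The saddle point is early, judged by how far the bond changes have come.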